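I start with the frontier orbitals of the two molecules in this step, `C[c:8]1nc[cH:1][n:9][n:4]1.COB(OC)[C:5]#[CH:6]>>COB(OC)[c:5]1[cH:1]cn[c:8](C)[cH:6]1.[N:9]#[N:4]`. Partner A is `C[c:8]1nc[cH:1][n:9][n:4]1`, which bears C1, N4, C8 and N9, and partner B is `[CH:6]#[C:5]B(OC)OC`, which bears C5 and C6. Before any energy, the convention: what follows is free energy (low modes after Grimme, 1 atm) at B3LYP-D3(BJ)/def2-TZVP on geometries from B3LYP-D3(BJ)/def2-SVP in the gas phase, with each barrier counted from the complex of the two partners, wherever nothing else is named. For partner A the calculation places the HOMO of partner A at -6.4 eV at B3LYP-D3(BJ)/def2-SVP and the LUMO of partner A at -2.1 eV at B3LYP-D3(BJ)/def2-SVP. Partner B has the HOMO of partner B at -7.7 eV at B3LYP-D3(BJ)/def2-SVP and the LUMO of partner B at -0.4 eV at B3LYP-D3(BJ)/def2-SVP. Pairing the two up, the gap from the HOMO of partner B to the LUMO of partner A at B3LYP-D3(BJ)/def2-SVP, 5.6 eV, is smaller than the gap from the HOMO of partner A to the LUMO of partner B at B3LYP-D3(BJ)/def2-SVP, 6.0 eV.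

Now the drawing. Partner A is a six-membered ring holding three nitrogens, with N4 and N9 bonded to each other. C8 sits next to N4 and carries the methyl group; C1 sits next to N9 and carries hydrogen. In partner B, C5 carries the boron with its two methoxy groups, and C6 carries hydrogen at the end of the triple bond. Two bonds form, C8-C6 and C1-C5, and these bring the alkyne carbons into the ring. Two bonds break, C8-N4 and N9-C1, and N4 and N9 leave as `N#N`. What stays is `COB(OC)[c:5]1[cH:1]cn[c:8](C)[cH:6]1`, with the boron still on C5. As drawn, from left to right, this step is a Diels-Alder reaction of a triazine or pyridazine with an alkyne in which dinitrogen leaves in the same kinetic step. From the saddle point the path followed at this level leads down to the aromatic ring and dinitrogen and passes the bicyclic adduct's geometry without stopping at a minimum.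

That leaves several things open. Do the two new bonds grow at one pace? Have the ring bonds begun to give way at the saddle point? How high is the climb, and where does it end?

One note on terms: the charges are IAO charges and the bond orders are of Wiberg's kind, in the IAO basis, at B3LYP-D3(BJ)/def2-SVP. The saddle point, with a single imaginary frequency of 514i cm-1, shows 2.04 Å for C8-C6 and 2.23 Å for C1-C5 and 1.40 Å for C8-N4 and 1.38 Å for N9-C1 at the transition state. At the start of the path, the ring of partner A has C8-N4 measuring 1.34 Å at the reactant end of the path and N9-C1 measuring 1.33 Å. How far has each bond come? C8-C6 stands at 30% of its change in bond order at the transition state, and C1-C5 stands at 23% of its change in bond order. For the ring bonds, C8-N4 stands at 18% of its change in bond order, and N9-C1 stands at 15% of its change in bond order. As for the sequence, along the path C8-N4 lags behind C8-C6, and along the path N9-C1 lags behind C1-C5. The four forming and breaking bonds have made 22% of their change in bond order on average at the transition state, and this is an early transition state. The path runs in two stages through a single transition state, with no minimum between them.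

Which partner has handed over electrons by this point? Partner B has given up 0.04 e of charge at the transition state, and partner A has taken up 0.04 e of charge at the transition state.

Now the height of the climb. The step calls for a barrier that comes to 28.8 kcal/mol in free energy (low modes after Grimme, 1 atm) above the complex of the two partners at B3LYP-D3(BJ)/def2-TZVP//B3LYP-D3(BJ)/def2-SVP in the gas phase. What does bending each partner into shape cost? The 24.9 kcal/mol of electronic energy to distort partner A, the 10.5 kcal/mol of electronic energy to distort partner B and the electronic interaction energy of -18.2 kcal/mol between them add up to the barrier of 17.2 kcal/mol in electronic energy above the separated molecules at B3LYP-D3(BJ)/def2-SVP in the gas phase. The step finishes with a reaction energy of -86.0 kcal/mol in free energy (low modes after Grimme, 1 atm) between the minima at the two ends of the path at B3LYP-D3(BJ)/def2-TZVP//B3LYP-D3(BJ)/def2-SVP in the gas phase.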